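`CC(=O)[C:5]#[N+:3][O-:8].CC(C)N(C)[C:2]#[N:4]`

Do C5-N4 and O8-C2 have to be made in `CC(=O)[C:5]#[N+:3][O-:8].CC(C)N(C)[C:2]#[N:4]>>CC(=O)[c:5]1[n:3][o:8][c:2](N(C)C(C)C)[n:4]1`, and does any bond have to be broken?

The step drawn here, read from left to right, is a 1,3-dipolar cycloaddition of a nitrile oxide to a nitrile.

Both bonds are new on the product side. C5-N4 joins the carbon of the nitrile oxide to the nitrogen of the nitrile, and O8-C2 joins the oxygen of the nitrile oxide to the carbon of the nitrile. No bond breaks outright. C5-N3 and N4-C2 are each drawn as a triple bond on the left and as a ring bond on the right.

What are the two molecules on the left? The nitrile oxide has C5 triple-bonded to N3, with a positive formal charge on N3 and a negative one on O8. The nitrile has C2 triple-bonded to the terminal atom N4.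

What sits at the reacting atoms? C5 bears an acetyl group, bonded through its carbonyl carbon. C2 bears an amino nitrogen that carries a methyl group and an isopropyl group.

What is the molecule on the right? It is one neutral oxadiazole, a ring of five atoms with two carbons, two nitrogens and one oxygen, and it has no formal charges on N3 or O8.

The energies are electronic, in the gas phase; reaction energies are differences between the separate, relaxed molecules of the two sides; one set of geometries, optimised at B3LYP-D3(BJ)/def2-SVP, serves both levels.

This step's reaction energy is -64.2 kcal/mol at M06-2X/def2-TZVP and -67.9 kcal/mol at ωB97M-V/def2-TZVP; that is a shift of -3.7 kcal/mol.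

For this class (66 counted steps), shifts run from -4.5 kcal/mol to -2.7 kcal/mol in eight cases of ten, with a median of -3.9 kcal/mol; among those counted, this step lies inside that span.

For a further step of this class, its reaction energy at M06-2X/def2-TZVP less 3.9 kcal/mol stands for the one at ωB97M-V/def2-TZVP, with a margin of 1.2 kcal/mol, as far as that span reaches from the median; it is the shift's spread that the margin measures: how near either level comes to the true value is another matter.

Worked on this step, -64.2 kcal/mol less 3.9 kcal/mol makes -68.1 kcal/mol, where ωB97M-V/def2-TZVP gives -67.9 kcal/mol, 0.2 kcal/mol away, inside the margin.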